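Look with me at the groups on the reacting atoms of this reaction: `Fc1cccc([C:2]#[N+:5][S-:7])c1.CS[CH:4]=[CH2:1]>>CS[C@@H:4]1[C:2](c2cccc(F)c2)=[N:5][S:7][CH2:1]1`. What do you find at C2? A phenyl ring carrying one fluorine, meta to C2. And at C4? A methylthio group and one hydrogen, while C1 is a methylene end with two hydrogens. The step drawn here, read from left to right, is a 1,3-dipolar cycloaddition of a nitrile sulfide to an alkene.

Which molecule is which? On the left stands the nitrile sulfide `Fc1cccc([C:2]#[N+:5][S-:7])c1`, where C2 is triple-bonded to N5, N5 bears a formal plus charge, and S7, bonded to N5, bears a formal minus charge. Beside it stands the alkene `[CH2:1]=[CH:4]SC`, with its double bond between C4 and C1. On the right you have one molecule, `CS[C@H:4]1[CH2:1][S:7][N:5]=[C:2]1c1cccc(F)c1`, with a five-membered ring of C4, C2, N5, S7 and C1 and no formal charges. What is new in it? Two bonds: C2-C4 forms, and S7-C1 forms. What is gone? No pair of atoms is parted, but C4-C1 drops to a single bond, and C2-N5 is drawn as a double bond in place of the triple one. C4 is now a stereocentre, drawn with one definite configuration.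

Each reaction energy is taken between the separate, relaxed molecules of the two sides; both levels are run on one set of geometries, from B3LYP-D3(BJ)/def2-SVP; the comparison is of electronic energies in the gas phase. This step's reaction energy reads -33.8 kcal/mol at B3LYP/def2-SVP and -44.8 kcal/mol at B3LYP-D3(BJ)/def2-SVP; the shift is -11.0 kcal/mol. In this class, with 792 steps counted, the median shift is -10.1 kcal/mol, with eight of ten between -11.9 kcal/mol and -8.1 kcal/mol; this step is among those counted and lies inside that span. Given a further step of the class, the reaction energy at B3LYP-D3(BJ)/def2-SVP is estimated as the one at B3LYP/def2-SVP less 10.1 kcal/mol, with a margin of 2.0 kcal/mol (how far that span reaches from its median); the margin tells how well the one level can stand in for the other in this class, not how accurate either is. Worked on this step, -33.8 kcal/mol less 10.1 kcal/mol makes -43.9 kcal/mol; the calculation at B3LYP-D3(BJ)/def2-SVP has -44.8 kcal/mol, a gap of 0.9 kcal/mol, inside the margin.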